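Start with the groups on the reacting atoms in `[CH:6]#[N+:8][NH-:2].c1coc([CH:7]=[O:5])n1>>c1coc([C@@H:7]2[NH:2][N:8]=[CH:6][O:5]2)n1`. On the left you have two partners. The small one is a chain of three heavy atoms: C6 carries one hydrogen and a triple bond to N8, N8 bears a formal plus charge, and N2 at the other end carries one hydrogen and a formal minus charge. What sits on these atoms besides the chain itself? Hydrogen and nothing else, so this partner brings no substituent at all. The other partner is an aldehyde: C7 carries a hydrogen, a double bond to O5 and an oxazole ring. That ring has five atoms, one oxygen and one nitrogen among them, and C7 is bonded to the ring carbon between those two heteroatoms.

Now read the right-hand side. What has changed? C6 is bonded to O5 and N2 is bonded to C7, so two bonds form in this step. Can the ends pair the other way, with C6 on C7 and N2 on O5? The drawn product answers that for this step: C6 meets the oxygen, and N2 meets the aldehyde carbon. C6-N8, a triple bond on the left, stands as a double bond on the right, and O5-C7 drops to a single bond. N8-N2 is drawn single on both sides.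

What stands in the product? A new ring of five atoms, with O5, C6, N8, N2 and C7 in that order around it. C6 and N2 each keep their hydrogen, and the formal charges are gone. C7 now bears four different groups: hydrogen, the oxazole ring, N2 and O5. The product is drawn with one configuration at that centre, and the oxazole ring comes through unchanged.

At the saddle point the reacting atoms form a ring of five atoms.

No structure was relaxed in a solvent: each number there rests on single points at the gas-phase geometries and is set against the gas phase; energies are electronic, at B3LYP-D3(BJ)/def2-SVP, the barrier counted from the complex of the two partners; 0.5 kcal/mol or less counts as about the same. The calculation gives this step a barrier of 13.1 kcal/mol in the gas phase. The conductor-like model lowers the barrier by 1.9 kcal/mol in acetonitrile and lowers it by 1.0 kcal/mol in toluene. SMD lowers the barrier by 2.5 kcal/mol in acetonitrile and lowers it by 1.5 kcal/mol in toluene. The two continuum models part most for acetonitrile: SMD gives a barrier 0.6 kcal/mol lower than the conductor-like model. The charges are IAO charges. The labelled atoms are C6 and N2 at the two ends of the small partner, N8 between them, and the aldehyde carbon C7 and oxygen O5; at them C6-O5 and N2-C7 form, C6-N8 drops to a double bond and O5-C7 drops to a single bond. Signs aside, the labelled atoms bear 0.40 e less charge at the transition state than at the reactant end of the path. Take 100 steps computed alike whose labelled atoms bear over 0.10 e less charge, signs aside, at the transition state: acetonitrile in the conductor-like model lowers the barrier in 31 of them, leaves it about the same in 35 and raises it in 34; this step is among the 31 with the lower barrier; in SMD acetonitrile lowers this step's barrier.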